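Look at the two drawn molecules before anything else: partner A is `[CH2:1]=[CH:4]/[CH:6]=[CH:7]/[N+](=O)[O-]`, which bears C1, C4, C6 and C7, and partner B is `N#C/[CH:5]=[CH:2]/C#N`, which bears C2 and C5. On partner A, a nitro group sits on C7, while C1 at the other end of the four-carbon chain is a plain methylene end. On partner B, C5 and C2 each carry one cyano group. Which bonds have to be made? C1-C5 forms and C7-C2 forms, so a six-membered carbon ring closes. Inside the chain, C1-C4 drops to a single bond, C6-C7 drops to a single bond, and C4-C6 rises to a double bond. C5-C2 drops to a single bond as well.

What would you expect from that alone? The forecaster reasoned that the nitro group pulls electrons out of one partner and that the two cyano groups do the same in the other. It reasoned that such a pairing should have weak frontier overlap, so the barrier should lie above that of an ordinary cycloaddition of this kind. The forecaster thought the two ends of the four-carbon chain to be very unlike each other. It reasoned that the bare methylene end should carry the large orbital coefficient, while the nitro group should shrink the coefficient at its own carbon. Bond making was therefore expected to run ahead at C1-C5, with C7-C2 expected to be the longer contact.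

Now to the saddle point, where the reacting atoms form a ring of six. How long are the two new contacts there? In the optimised structure, C1-C5 at the transition state, 2.19 Å, is shorter than C7-C2, 2.30 Å. The blind forecast of 2.15 Å for C1-C5 at the transition state came out 0.04 Å too short, which counts as a hit. For the contact at the nitro-bearing carbon, the forecast of 2.45 Å for C7-C2 came out 0.15 Å too long, which counts as a hit.

How far has each bond come? A word on definitions is needed here: bond orders are Wiberg bond orders in the IAO basis and charges are IAO charges, at B3LYP-D3(BJ)/def2-SVP. By that count C1-C5 has covered 39% of the way to its product bond order at the transition state, and C7-C2 has covered 33% of the way to its product bond order. On the question of precedence, the blind forecast that C1-C5 would be further along than C7-C2 at the transition state has the numbers leaning in its favour: they put C1-C5 ahead, though not by enough on every measure for a firm call. Where between the two sides does this structure lie? By the calculation, the transition state is early.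

Which partner gives electrons? The orbital energies speak to that: the gap from the HOMO of partner A to the LUMO of partner B at B3LYP-D3(BJ)/def2-SVP, 4.3 eV, is smaller than the gap from the HOMO of partner B to the LUMO of partner A at B3LYP-D3(BJ)/def2-SVP, 5.6 eV. In the charges, partner A has given up 0.11 e of charge at the transition state.

Only now the height. The convention comes once: unless something else is named, an energy here is an electronic energy at ωB97M-V/def2-TZVP on geometries from B3LYP-D3(BJ)/def2-SVP in the gas phase, and a barrier is counted from the separated molecules. The climb comes out as a barrier of 20.0 kcal/mol in electronic energy above the separated molecules at ωB97M-V/def2-TZVP//B3LYP-D3(BJ)/def2-SVP in the gas phase. The step ends with a -44.1 kcal/mol reaction energy in electronic energy between the separate, relaxed molecules of the two sides at ωB97M-V/def2-TZVP//B3LYP-D3(BJ)/def2-SVP in the gas phase. As to the height, the blind forecast of 24.0 kcal/mol for the barrier in electronic energy above the separated molecules at ωB97M-V/def2-TZVP//B3LYP-D3(BJ)/def2-SVP in the gas phase came out 4.0 kcal/mol too high.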